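`CN(C)C(=O)[C@H]1C[C@@H:2]2[CH:1]=[CH:6][C@H:9]1[N:3]=[N:7]2`

Two bonds have to break in this step, C2-N7 and N3-C9, and the drawing marks no new bond between atoms that were apart. Both are carbon-nitrogen single bonds, and each ties a ring-junction carbon, C2 or C9, to one end of the N7-N3 double bond. Between C2 and C9 run two further bridges: the alkene unit of C1 and C6, and a two-carbon bridge made of a methylene group and the carbon that carries the dimethylamide group. The reaction as drawn is `CN(C)C(=O)[C@H]1C[C@@H:2]2[CH:1]=[CH:6][C@H:9]1[N:3]=[N:7]2>>CN(C)C(=O)[C@H]1C[CH:2]=[CH:1][CH:6]=[CH:9]1.[N:7]#[N:3]`. As drawn, from left to right, this step is a retro-Diels-Alder loss of dinitrogen from the bicyclic adduct of an azine and an alkene. In the drawn product C2-C1 rises to a double bond, C9-C6 rises to a double bond and C6-C1 drops to a single bond. N7-N3 becomes the triple bond of dinitrogen. The six carbons stay in one ring, now a ring diene carrying the dimethylamide group.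

How high is the saddle point on the way from the bicyclic adduct to the diene and dinitrogen? Which number deserves the name barrier, once the same saddle point can be quoted in several kinds of energy? How far apart do those numbers lie, and where does the path end relative to its start?

The first number needs a convention: unless something else is named, an energy here is an electronic energy at ωB97M-V/def2-TZVP on geometries from B3LYP-D3(BJ)/def2-SVP in the gas phase, and a barrier is counted from the reactant at its lowest located minimum. The saddle point of this step then defines a barrier of 9.8 kcal/mol in electronic energy above the reactant at its lowest located minimum at ωB97M-V/def2-TZVP//B3LYP-D3(BJ)/def2-SVP in the gas phase. Zero-point energy is the next term in the series, and with it the same saddle point carries a barrier of 8.0 kcal/mol in electronic energy with zero-point energy above the reactant at its lowest located minimum at ωB97M-V/def2-TZVP//B3LYP-D3(BJ)/def2-SVP in the gas phase. The enthalpy of activation is the enthalpy difference between the transition state and the reactant, made up of the electronic energy difference, the zero-point and thermal contributions, and the pressure-volume term. For this step the calculation arrives at a barrier of 8.2 kcal/mol in enthalpy above the reactant at its lowest located minimum at ωB97M-V/def2-TZVP//B3LYP-D3(BJ)/def2-SVP in the gas phase. Free energy comes next, and its harmonic form assigns the step a barrier of 7.7 kcal/mol in free energy (harmonic, 1 atm) above the reactant at its lowest located minimum at ωB97M-V/def2-TZVP//B3LYP-D3(BJ)/def2-SVP in the gas phase. The treatment of the low modes is the next choice, and the alternative assigns the step a barrier of 7.8 kcal/mol in free energy (low modes after Grimme, 1 atm) above the reactant at its lowest located minimum at ωB97M-V/def2-TZVP//B3LYP-D3(BJ)/def2-SVP in the gas phase. The standard state is the remaining choice. The harmonic treatment then yields a barrier of 7.7 kcal/mol in free energy (harmonic, 1 M) above the reactant at its lowest located minimum at ωB97M-V/def2-TZVP//B3LYP-D3(BJ)/def2-SVP in the gas phase. The low-mode treatment yields a barrier of 7.8 kcal/mol in free energy (low modes after Grimme, 1 M) above the reactant at its lowest located minimum at ωB97M-V/def2-TZVP//B3LYP-D3(BJ)/def2-SVP in the gas phase.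

Where does the path lead? The step has a reaction energy in electronic energy between the minima at the two ends of the path at ωB97M-V/def2-TZVP//B3LYP-D3(BJ)/def2-SVP in the gas phase that comes to -41.0 kcal/mol. The same step has a reaction energy in electronic energy between the minima at the two ends of the path at B3LYP-D3(BJ)/def2-SVP in the gas phase that comes to -38.6 kcal/mol.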